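`C[C:4]#[N+:2][N-:8][C:7](c1ccc(Cl)cc1)=[CH2:3]`

How does this ring closure change when the 4-chlorophenyl group on C7 is replaced by a trimethylsiloxy group?

Begin with what stays the same. In both reactions an open chain runs from the methylene carbon C3 through C7, N8 and N2 to C4, which carries a methyl group. As drawn, N8 bears a formal negative charge and N2 a formal positive one. Here is the 4-chlorophenyl member: `C[C:4]#[N+:2][N-:8][C:7](c1ccc(Cl)cc1)=[CH2:3]>>C[C:4]1=[N:2][N:8]=[C:7](c2ccc(Cl)cc2)[CH2:3]1`. And here is the trimethylsiloxy member, with the same labels: `C[Si](C)(C)O[C:7](=[CH2:3])[N-:8][N+:2]#[C:4]C>>C[Si](C)(C)O[C:7]1=[N:8][N:2]=[C:4](C)[CH2:3]1`. Each product holds a five-membered ring. One new bond forms, C4-C3, and it closes that ring. Meanwhile C7-C3 drops to a single bond, N2-C4 drops from a triple to a double bond and N8-C7 rises to a double bond.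

The one change is the group on C7. It therefore sits directly on an atom whose bonds change, and right next to C3, one end of the new bond. Two questions are open. How high is the barrier in each member? And what does each transition state look like at the two ends of the new bond?

Take the energies. Throughout, energies are given in electronic energy at ωB97M-V/def2-TZVP//B3LYP-D3(BJ)/def2-SVP in the gas phase, unless something else is named, and a barrier is counted from the minimum at the reactant end of the path. With the group exchanged, from the trimethylsiloxy member to the 4-chlorophenyl member the barrier in electronic energy above the minimum at the reactant end of the path at ωB97M-V/def2-TZVP//B3LYP-D3(BJ)/def2-SVP in the gas phase goes up by 1.1 kcal/mol, from 12.9 kcal/mol to 14.0 kcal/mol.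

Now the transition states, where by bond order is meant the Wiberg bond order in the IAO basis, by charge the IAO charge, at B3LYP-D3(BJ)/def2-SVP. As for their position on the path, the transition state is early in both members.

The atom closest to the changed group comes next, and that is C3. In the calculation, the charge on C3 at the transition state of the 4-chlorophenyl member, -0.39 e, is more positive than that at the transition state of the trimethylsiloxy member, -0.43 e.

Then look at the partner atom in the new bond. Here, the charge on C4 at the transition state of the trimethylsiloxy member, 0.08 e, and that at the transition state of the 4-chlorophenyl member, 0.07 e, are about the same.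

Where does each closure end? The two products give this answer: the reaction energy in electronic energy between the minima at the two ends of the path at ωB97M-V/def2-TZVP//B3LYP-D3(BJ)/def2-SVP in the gas phase for the trimethylsiloxy member, -54.1 kcal/mol, is lower than that for the 4-chlorophenyl member, -51.8 kcal/mol.

A second view of the same two paths comes from the geometry calculation. There the 4-chlorophenyl member has a barrier of 17.0 kcal/mol in electronic energy above the minimum at the reactant end of the path at B3LYP-D3(BJ)/def2-SVP in the gas phase for the 4-chlorophenyl member. The trimethylsiloxy member has a barrier of 15.0 kcal/mol in electronic energy above the minimum at the reactant end of the path at B3LYP-D3(BJ)/def2-SVP in the gas phase for the trimethylsiloxy member.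

Does the charge on C3 go along with the barrier in this pair?

In this pair the lower barrier in electronic energy above the minimum at the reactant end of the path at ωB97M-V/def2-TZVP//B3LYP-D3(BJ)/def2-SVP in the gas phase goes with the more negative charge on C3 at the transition state.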